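Read as drawn, the step `C1CC1[C:7]#[CH:2].C[B:5](Cl)[Cl:4]>>C[B:5](Cl)/[C:7](C1CC1)=[CH:2]\[Cl:4]` places a cyclopropyl ring on the alkyne carbon C7, while its neighbour C2 is the terminal carbon and carries hydrogen alone. In the boron compound, B5 carries a methyl group and two chlorine atoms, and Cl4 is one of these. Three drawn changes connect the two sides: the C7-B5 bond forms, the C2-Cl4 bond forms and the B5-Cl4 bond breaks. The C7-C2 bond is drawn triple on the left and double on the right. The step drawn here, read from left to right, is a haloboration of an alkyne, boron and the halogen adding to one side over four centres.

The saddle point and the minima on both sides were optimised at B3LYP-D3(BJ)/def2-SVP, and every other level named below is a single point on those geometries. How high does the saddle point lie, what is the reaction energy, and how far do these numbers differ from level to level? Unless something else is named, barriers are counted from the separated molecules and given in electronic energy, in the gas phase, at B3LYP-D3(BJ)/def2-SVP.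

For this step the calculation arrives at a barrier of 16.1 kcal/mol in electronic energy above the separated molecules at B3LYP-D3(BJ)/def2-SVP in the gas phase. Beside that barrier stands a -15.9 kcal/mol reaction energy in electronic energy between the separate, relaxed molecules of the two sides at B3LYP-D3(BJ)/def2-SVP in the gas phase.

What do the numbers become when the basis set alone changes? On those geometries the first such change yields a barrier of 14.9 kcal/mol in electronic energy above the separated molecules at B3LYP-D3(BJ)/6-31G(d)//B3LYP-D3(BJ)/def2-SVP in the gas phase. With it goes a -18.1 kcal/mol reaction energy in electronic energy between the separate, relaxed molecules of the two sides at B3LYP-D3(BJ)/6-31G(d)//B3LYP-D3(BJ)/def2-SVP in the gas phase. From B3LYP-D3(BJ)/def2-SVP to B3LYP-D3(BJ)/6-31G(d)//B3LYP-D3(BJ)/def2-SVP the barrier, counted from the separated molecules, falls by 1.2 kcal/mol; both barriers are in electronic energy in the gas phase.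

A further basis set, again the only change, provides a barrier of 19.5 kcal/mol in electronic energy above the separated molecules at B3LYP-D3(BJ)/def2-TZVP//B3LYP-D3(BJ)/def2-SVP in the gas phase. For the two sides of the step there is a -12.8 kcal/mol reaction energy in electronic energy between the separate, relaxed molecules of the two sides at B3LYP-D3(BJ)/def2-TZVP//B3LYP-D3(BJ)/def2-SVP in the gas phase. From B3LYP-D3(BJ)/def2-SVP to B3LYP-D3(BJ)/def2-TZVP//B3LYP-D3(BJ)/def2-SVP the barrier, counted from the separated molecules, rises by 3.4 kcal/mol; both barriers are in electronic energy in the gas phase.

The next level keeps the first of those basis sets and leaves out the dispersion term. What does the step look like there? On the same geometries the step has a barrier of 22.5 kcal/mol in electronic energy above the separated molecules at B3LYP/6-31G(d)//B3LYP-D3(BJ)/def2-SVP in the gas phase. Its companion is a -11.1 kcal/mol reaction energy in electronic energy between the separate, relaxed molecules of the two sides at B3LYP/6-31G(d)//B3LYP-D3(BJ)/def2-SVP in the gas phase. From B3LYP-D3(BJ)/def2-SVP to B3LYP/6-31G(d)//B3LYP-D3(BJ)/def2-SVP the barrier, counted from the separated molecules, rises by 6.4 kcal/mol; both barriers are in electronic energy in the gas phase.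

Two other functionals remain, each paired with the basis set that its level names. Which numbers does the first of them give? The step has a barrier of 21.4 kcal/mol in electronic energy above the separated molecules at M06-2X/def2-TZVP//B3LYP-D3(BJ)/def2-SVP in the gas phase. The two sides stand at a -11.8 kcal/mol reaction energy in electronic energy between the separate, relaxed molecules of the two sides at M06-2X/def2-TZVP//B3LYP-D3(BJ)/def2-SVP in the gas phase. From B3LYP-D3(BJ)/def2-SVP to M06-2X/def2-TZVP//B3LYP-D3(BJ)/def2-SVP the barrier, counted from the separated molecules, rises by 5.3 kcal/mol; both barriers are in electronic energy in the gas phase.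

And the second of them? Here the saddle point carries a barrier of 19.9 kcal/mol in electronic energy above the separated molecules at ωB97X-D/6-311+G(d,p)//B3LYP-D3(BJ)/def2-SVP in the gas phase. The two sides stand at a -13.5 kcal/mol reaction energy in electronic energy between the separate, relaxed molecules of the two sides at ωB97X-D/6-311+G(d,p)//B3LYP-D3(BJ)/def2-SVP in the gas phase. From B3LYP-D3(BJ)/def2-SVP to ωB97X-D/6-311+G(d,p)//B3LYP-D3(BJ)/def2-SVP the barrier, counted from the separated molecules, rises by 3.8 kcal/mol; both barriers are in electronic energy in the gas phase.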